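`O=[C:3]([N:5]=[N+:4]=[N-:6])[c:9]1ccccc1C(F)F`

A carbonyl azide group is attached to ring carbon C9 of the benzene ring in `[N-]=[N+]=NC(=O)c1ccccc1C(F)F`, and a difluoromethyl group is attached to the neighbouring ring carbon; the step as drawn is `O=[C:3]([N:5]=[N+:4]=[N-:6])[c:9]1ccccc1C(F)F>>[N:6]#[N:4].O=[C:3]=[N:5][c:9]1ccccc1C(F)F`. The step drawn here, read from left to right, is a Curtius rearrangement. The single molecule on the left is an acyl azide. Its carbon C3 carries a doubly bonded oxygen, the ring carbon C9 and the nitrogen N5, which begins a chain of three nitrogen atoms, N5, N4 and N6. Within that chain, N4 bears a formal positive charge and N6 a formal negative charge. The right side holds two separate, neutral molecules. One is dinitrogen, `[N:6]#[N:4]`, built from N4 and N6, whose bond is drawn double in the azide and triple here. The other is the isocyanate `O=[C:3]=[N:5][c:9]1ccccc1C(F)F`, in which C3 carries the same oxygen and stands between that oxygen and N5, with a double bond to each. The C9-C3 bond is lost and the C9-N5 bond is new, so C9 passes from C3 to the neighbouring nitrogen N5. The N5-N4 bond breaks, which separates dinitrogen from the rest of the molecule. The C3-N5 bond rises to a double bond. One set of geometries, optimised at B3LYP-D3(BJ)/def2-SVP, serves both levels; a reaction energy is the difference between the separate, relaxed molecules of the two sides; electronic energies in the gas phase are used throughout. From B3LYP-D3(BJ)/def2-SVP to ωB97M-V/def2-TZVP this step's reaction energy goes from -46.2 kcal/mol to -54.9 kcal/mol, a shift of -8.7 kcal/mol. In this class, with 224 steps counted, the median shift is -9.1 kcal/mol, with eight of ten between -9.6 kcal/mol and -8.6 kcal/mol; among those counted, this step lies inside that span. For a further step in this class, take 9.1 kcal/mol off its reaction energy at B3LYP-D3(BJ)/def2-SVP to estimate the one at ωB97M-V/def2-TZVP, usually to within 0.5 kcal/mol (how far that span reaches from its median); the margin tells how well the one level can stand in for the other in this class, not how accurate either is. Worked on this step, -46.2 kcal/mol less 9.1 kcal/mol makes -55.3 kcal/mol, against -54.9 kcal/mol at ωB97M-V/def2-TZVP; the difference, 0.4 kcal/mol, is inside the margin.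

How often such an estimate holds was counted on some computed cases of the class; for further cases it may hold less often.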